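In the step `C[N:9](C)/[C:6](N)=[N:3]\[CH:8](C)N>>C[N:9](C)[CH:8](C)N.N[C:6]#[N:3]`, which bonds change, and what does its barrier come to? Two bonds have to break and one has to form: C8-N9 forms, C8-N3 breaks, N9-C6 breaks, and C6-N3 rises to a triple bond. The steps of one class all share one pattern of changing bonds between the same elements; in this step a carbon-nitrogen bond forms, two carbon-nitrogen bonds break and a carbon-nitrogen double bond becomes a triple bond; the members are steps that start from one molecule, taken from a public data set and computed anew. Membership goes by the changing bonds and by which of them share an atom, not by what else the molecule bears; the largest member has 9 non-hydrogen atoms.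

The reactant `C[CH:8](N)/[N:3]=[C:6](/N)[N:9](C)C` is a guanidine. Its carbon C6 bears three nitrogens: N3 through the double bond, and N9 and an amino group through single bonds. N9 carries two methyl groups besides C6. N3 carries C8 besides C6 and has no hydrogen. C8 bears a hydrogen, a methyl group and an amino group besides N3. No atom of the reactant bears a formal charge, and no ring is drawn in it. The four reacting atoms are C8, N3, C6 and N9, and at the saddle point they form a ring of four atoms. The step gives two molecules. One is `C[CH:8](N)[N:9](C)C`, in which C8 now bears N9 in place of N3. The other is cyanamide, `[N:3]#[C:6]N`, in which C6 now bears N3 and the amino group alone, and N3 is a terminal nitrogen with no other neighbour.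

In this class one molecule passes through the saddle point; its barriers here are measured from the minimum at the reactant end of the path, at B3LYP-D3(BJ)/def2-SVP, on that level's own geometries and harmonic frequencies, the gas ideal at 1 atm, 298.15 K. A Gibbs free energy of activation adds to the electronic barrier the changes in zero-point energy, thermal enthalpy and, times minus the temperature, entropy. This step's barrier: 73.0 kcal/mol in electronic energy, 70.2 kcal/mol in free energy; the correction is -2.8 kcal/mol. The class is counted over 36 steps: their median correction is -1.9 kcal/mol, and four in five of them fall between -2.9 kcal/mol and -1.0 kcal/mol; the step told here lies inside that range. To estimate a further step of this class, take 1.9 kcal/mol off its electronic barrier and expect to be within 1.0 kcal/mol, as for at least four in five counted steps. 73.0 kcal/mol less 1.9 kcal/mol leaves 71.1 kcal/mol; computed: 70.2 kcal/mol; the gap, 0.9 kcal/mol, lies inside the margin.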